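A trifluoromethyl group on one molecule, a methyl group and a phenyl group on the other: these are what sit at the reacting atoms of `FC(F)(F)[C:8]#[N+:2][O-:5].C/[CH:6]=[N:3]/c1ccccc1>>C[C@@H:6]1[O:5][N:2]=[C:8](C(F)(F)F)[N:3]1c1ccccc1`. As drawn, from left to right, this step is a 1,3-dipolar cycloaddition of a nitrile oxide to an imine.

Take the nitrile oxide. Its carbon, C8, carries the trifluoromethyl group and is triply bonded to N2. N2 bears the formal positive charge and holds O5, the oxygen with the formal negative charge. C8 and O5 are the two ends of that chain, and those ends are what the imine has to meet. The imine brings two reacting atoms of its own. C6 carries the methyl group and one hydrogen, N3 carries the phenyl group, and the two are joined by a double bond. The trifluoromethyl, methyl and phenyl groups all stay on their atoms as drawn.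

Two bonds form. C8-N3 joins the carbon of the nitrile oxide to the imine nitrogen, and O5-C6 joins the oxygen to the imine carbon. The carbon bearing the trifluoromethyl group thus ends up on the nitrogen bearing the phenyl group. C8-N2 drops to a double bond, and N3-C6 drops to a single bond.

Those two new bonds close a five-membered ring that carries no formal charges. O5 now stands between N2 and C6, and C6 is a stereocentre, drawn as a single enantiomer.

Electronic energies in the gas phase, barriers from the separated molecules; both levels on geometries from B3LYP-D3(BJ)/def2-SVP. 10.1 kcal/mol at B3LYP/def2-SVP, 2.0 kcal/mol at B3LYP-D3(BJ)/def2-SVP: this step's barrier moves by -8.1 kcal/mol between the two. That move has a median of -7.6 kcal/mol in its class (50 steps computed alike) and runs from -9.2 kcal/mol to -5.6 kcal/mol in eight of ten: this step lies inside that span. For a next step of this class computed alike: add the class's median to the barrier at B3LYP/def2-SVP and allow for 2.0 kcal/mol: in eight of ten or more of these steps the sum lay that near the barrier at B3LYP-D3(BJ)/def2-SVP. For this step the sum is 2.5 kcal/mol and the barrier at B3LYP-D3(BJ)/def2-SVP 2.0 kcal/mol: 0.5 kcal/mol apart, within the allowance; taken as it is, the barrier at B3LYP/def2-SVP misses that at B3LYP-D3(BJ)/def2-SVP by 8.1 kcal/mol; this step is one of the 50 steps counted.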